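At the reactant end of the path, before any bond has started to change, the step is written `C[BH-:9](C)[O+:1]=[C:7](C)C1CCC1>>C[B:9](C)[O:1][C@@H:7](C)C1CCC1`. As drawn, from left to right, this step is a hydride shift from boron to carbon in the Lewis adduct of a borane and a carbonyl compound.

The reactant, `C[BH-:9](C)[O+:1]=[C:7](C)C1CCC1`, is one molecule in which boron and oxygen are already joined. B9 has four bonds: two to methyl groups, one to the hydrogen H9 and one to O1. The formal negative charge is drawn on B9. O1 has two bonds, a single bond to B9 and a double bond to C7, and the formal positive charge is drawn on O1. C7 is the carbonyl carbon, and it has three neighbours: O1, a methyl group and a cyclobutyl group. The cyclobutyl group is a ring of four carbon atoms. Its point of attachment, a ring carbon bearing one hydrogen, is bonded directly to C7. The hydrogen that is to move is therefore attached to an atom one bond away from O1, and its destination lies one bond away from O1 on the other side.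

Between the two ends of the path, H9 passes from B9 to C7. The bond B9-H9 breaks and the bond H9-C7 forms, in the same step. C7-O1 drops to a single bond. B9-O1 is drawn as a single bond in both structures, and the drawing alone says nothing of what happens to it. Each of the two methyl groups stays on B9, and the methyl and cyclobutyl groups stay on C7; no bond within these groups is touched as drawn.

The product, `C[B:9](C)[O:1][C@@H:7](C)C1CCC1`, carries no formal charges. B9 now has three bonds, to its two methyl groups and to O1. O1 links B9 and C7 through two single bonds as drawn. C7 has four different substituents: O1, the former H9, the methyl group and the cyclobutyl group. It is a stereocentre, drawn with one defined configuration, whereas in the reactant the same carbon has three neighbours and is drawn with none.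

Counted from the minimum at the reactant end of the path, the energies are electronic, at B3LYP-D3(BJ)/def2-SVP in the gas phase; how far a bond has come is measured by the share made of its change in Wiberg bond order from end to end of the path. The barrier comes to 12.1 kcal/mol, the reaction energy to -40.9 kcal/mol. At the saddle point H9-C7 measures 1.94 Å (bond order 0.10) and B9-H9 measures 1.26 Å (bond order 0.79). 13%: so far, on the mean, the two forming and breaking bonds have come at the saddle point; over 85 steps of the class, computed alike, the median is 10%, and the middle eight tenths run from 4% to 14%: this step lies at the upper edge of that span, within a point of its end. Cut in two at their median reaction energy, -37.5 kcal/mol, these steps part so: the more downhill half has its saddle points at a median of 12%, the other half at 10%: 2 points apart, the more downhill half the further along, but step by step the tie is weak (a correlation of -0.16 between reaction energy and progress; short of -0.50): in this class the two halves do not part clearly; this step is of the more downhill half. Its class beside two others computed alike, in the order of their median reaction energies; each gives that median and the median of how far the bonds have come at the saddle points: this step's class, 85 steps: -37.5 kcal/mol, 10%; a rearrangement of an isocyanide to a nitrile, 195 steps: -19.3 kcal/mol, 61%; an electrocyclic ring opening of a cyclobutenone to a vinylketene, 697 steps: -1.1 kcal/mol, 59%. On a next step of this step's class allow for 6 points to either side of the class's median: eight of ten or more of its steps lie within that.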